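`N#Cc1cccc[c:8]1[N+:1]#[C-:4]`

Let us start with what is on the board. A benzene ring carries two neighbouring groups. On C8 sits the nitrogen N1, formally positive and triply bonded to the terminal carbon C4, which is formally negative, and on the ring carbon next to C8 sits a cyano group. Here is the reaction as drawn: `N#Cc1cccc[c:8]1[N+:1]#[C-:4]>>N#Cc1cccc[c:8]1[C:4]#[N:1]`. The step drawn here, read from left to right, is a rearrangement of an isocyanide to a nitrile. Reading across the arrow, C8-N1 breaks and C8-C4 forms, while N1 and C4 stay joined to each other. The ring and the cyano group look the same on both sides, and on the right C4 is the atom bonded to the ring.

What should we anticipate before any number? The forecaster pictured a single concerted shift through a triangular arrangement, with C8 bridged between N1 and C4. It reasoned that the migrating bond would have to be largely broken before the new one took shape. The forecaster expected the ring's pi system to lend some stabilization to that bridged arrangement, which should lower the barrier. The forecaster argued that the electron-withdrawing cyano group should make C8 less willing to bridge and should raise the barrier. The forecaster reasoned that the nitrile should be the more stable end, since a proper carbon-carbon single bond would replace the formally charged arrangement of the isocyanide. It expected that gain to be independent of the ring substituent.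

How high is the climb, then? We need to fix what a number means. Unless something else is named, an energy here is an electronic energy at ωB97M-V/def2-TZVP on geometries from B3LYP-D3(BJ)/def2-SVP in the gas phase and a barrier is counted from the reactant at its lowest located minimum. The calculation finds a barrier that comes to 37.3 kcal/mol above the reactant at its lowest located minimum, in electronic energy at ωB97M-V/def2-TZVP//B3LYP-D3(BJ)/def2-SVP in the gas phase. As to the height of the climb, the blind forecast of 39.0 kcal/mol for the barrier in electronic energy above the reactant at its lowest located minimum at ωB97M-V/def2-TZVP//B3LYP-D3(BJ)/def2-SVP in the gas phase came out 1.7 kcal/mol too high, which counts as a hit.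

Now we keep the structures on the board and vary the method. With the geometries kept, the barrier in electronic energy above the reactant at its lowest located minimum in the gas phase, always with the saddle point and the minima on both sides as optimised at B3LYP-D3(BJ)/def2-SVP, comes to 42.3 kcal/mol at B3LYP-D3(BJ)/def2-SVP, 39.0 kcal/mol at B3LYP/6-31G(d), 39.7 kcal/mol at B3LYP-D3(BJ)/def2-TZVP, 37.5 kcal/mol at M06-2X/6-311+G(d,p) and 37.3 kcal/mol at ωB97M-V/def2-TZVP. We can read each of these against the geometry's own level, one shift at a time. First, set against B3LYP-D3(BJ)/def2-SVP, B3LYP/6-31G(d)//B3LYP-D3(BJ)/def2-SVP lowers the barrier, counted from the reactant at its lowest located minimum, by 3.3 kcal/mol; both barriers are in electronic energy in the gas phase. Second, set against B3LYP-D3(BJ)/def2-SVP, B3LYP-D3(BJ)/def2-TZVP//B3LYP-D3(BJ)/def2-SVP lowers the barrier, counted from the reactant at its lowest located minimum, by 2.6 kcal/mol; both barriers are in electronic energy in the gas phase. Third, set against B3LYP-D3(BJ)/def2-SVP, M06-2X/6-311+G(d,p)//B3LYP-D3(BJ)/def2-SVP lowers the barrier, counted from the reactant at its lowest located minimum, by 4.8 kcal/mol; both barriers are in electronic energy in the gas phase.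

Continuum models come last. Going from the gas phase to a conductor-like polarizable continuum model of acetonitrile at B3LYP-D3(BJ)/def2-SVP, in electronic energy, moves the barrier, counted from the reactant at its lowest located minimum, by 0.6 kcal/mol: the two values count as about the same. Switching the model, going from the gas phase to the SMD (solvation model based on density) continuum model of acetonitrile at B3LYP-D3(BJ)/def2-SVP, in electronic energy, moves the barrier, counted from the reactant at its lowest located minimum, by 0.2 kcal/mol: the two values count as about the same. For the other medium, going from the gas phase to a conductor-like polarizable continuum model of toluene at B3LYP-D3(BJ)/def2-SVP, in electronic energy, moves the barrier, counted from the reactant at its lowest located minimum, by 0.4 kcal/mol: the two values count as about the same. Switching the model again, going from the gas phase to the SMD (solvation model based on density) continuum model of toluene at B3LYP-D3(BJ)/def2-SVP, in electronic energy, moves the barrier, counted from the reactant at its lowest located minimum, by 0.1 kcal/mol: the two values count as about the same.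

That leaves the far end of the path, where the nitrile stands. We find a reaction energy of -19.0 kcal/mol between the minima at the two ends of the path, in electronic energy at ωB97M-V/def2-TZVP//B3LYP-D3(BJ)/def2-SVP in the gas phase. The calculation adds a reaction energy of -19.0 kcal/mol between the reactant and the product, each at its lowest located minimum, in electronic energy at ωB97M-V/def2-TZVP//B3LYP-D3(BJ)/def2-SVP in the gas phase. We also note a reaction energy of -18.6 kcal/mol between the minima at the two ends of the path, in electronic energy at B3LYP-D3(BJ)/def2-SVP in the gas phase. The blind forecast of -23.0 kcal/mol for the reaction energy in electronic energy between the reactant and the product, each at its lowest located minimum at ωB97M-V/def2-TZVP//B3LYP-D3(BJ)/def2-SVP in the gas phase came out 4.0 kcal/mol too low.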